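`COC[C:4]1=[CH:6][CH:7]=[CH:9][C@H:1]1[SiH:8](C)C`

The dimethylsilyl group sits on C1, the methoxymethyl group sits on its ring neighbour C4, and we write the step out in full: `COC[C:4]1=[CH:6][CH:7]=[CH:9][C@H:1]1[SiH:8](C)C>>COC[C@:4]1([SiH:8](C)C)[CH:6]=[CH:7][CH:9]=[CH:1]1`. On the left, C1 keeps one hydrogen and is the saturated ring carbon, while C4 is doubly bonded to C6 and C7 is doubly bonded to C9. On the right, both groups stand on C4, which is now the saturated ring carbon, and C1 keeps its hydrogen. Reading across, the Si8-C1 bond breaks, the Si8-C4 bond forms, C1-C9 and C6-C7 rise to double bonds, and C4-C6 and C7-C9 drop to single bonds.

As drawn, from left to right, this step is a [1,5]-sigmatropic shift of a silyl group around a cyclopentadiene ring.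

What would a forecaster say with only these structures in hand? The forecaster reasoned that silicon should suit this migration, with long and polarizable bonds to carbon. It thought silicon should tolerate a bridge between C1 and C4 with ease. The forecaster expected a further cost at C4, a carbon that would become quaternary. That cost should raise the saddle point, and it should also penalize the product. It argued that the methoxymethyl group should stabilize the diene a little on a doubly bonded carbon. A product with that group on a saturated carbon would then lie above the reactant.

Now, how high is the saddle point, and where does the step end? For everything on this board, barriers are counted from the reactant at its lowest located minimum; unless something else is named they are given in electronic energy, in the gas phase, at ωB97M-V/def2-TZVP//B3LYP-D3(BJ)/def2-SVP. The calculation finds a barrier in electronic energy above the reactant at its lowest located minimum at ωB97M-V/def2-TZVP//B3LYP-D3(BJ)/def2-SVP in the gas phase that comes to 12.8 kcal/mol. As for the height of the climb, the blind forecast of 17.0 kcal/mol for the barrier in electronic energy above the reactant at its lowest located minimum at ωB97M-V/def2-TZVP//B3LYP-D3(BJ)/def2-SVP in the gas phase was 4.2 kcal/mol too high.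

That bare electronic number is our starting line, and we now walk through the other kinds of energy in turn. Zero-point energy comes on the board next, as a barrier in electronic energy with zero-point energy above the reactant at its lowest located minimum at ωB97M-V/def2-TZVP//B3LYP-D3(BJ)/def2-SVP in the gas phase that comes to 12.6 kcal/mol. The enthalpy of activation is the heat content of the saddle point minus that of the reactant, at constant pressure, with zero-point and thermal terms included. On that scale we write a barrier in enthalpy above the reactant at its lowest located minimum at ωB97M-V/def2-TZVP//B3LYP-D3(BJ)/def2-SVP in the gas phase that comes to 12.1 kcal/mol. Free energy is the next line, and here we have a barrier in free energy (harmonic, 1 atm) above the reactant at its lowest located minimum at ωB97M-V/def2-TZVP//B3LYP-D3(BJ)/def2-SVP in the gas phase that comes to 13.5 kcal/mol. With the low modes treated after Grimme, we write a barrier in free energy (low modes after Grimme, 1 atm) above the reactant at its lowest located minimum at ωB97M-V/def2-TZVP//B3LYP-D3(BJ)/def2-SVP in the gas phase that comes to 13.2 kcal/mol. Changing the standard state, we come to a barrier in free energy (harmonic, 1 M) above the reactant at its lowest located minimum at ωB97M-V/def2-TZVP//B3LYP-D3(BJ)/def2-SVP in the gas phase that comes to 13.5 kcal/mol. The same change on the Grimme line gives a barrier in free energy (low modes after Grimme, 1 M) above the reactant at its lowest located minimum at ωB97M-V/def2-TZVP//B3LYP-D3(BJ)/def2-SVP in the gas phase that comes to 13.2 kcal/mol.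

Now we follow the step to its end. The two minima give a reaction energy in electronic energy between the minima at the two ends of the path at ωB97M-V/def2-TZVP//B3LYP-D3(BJ)/def2-SVP in the gas phase that comes to 2.0 kcal/mol. The same minima show a reaction energy in electronic energy between the minima at the two ends of the path at B3LYP-D3(BJ)/def2-SVP in the gas phase that comes to 3.1 kcal/mol. The separate molecules show a reaction energy in electronic energy between the separate, relaxed molecules of the two sides at ωB97M-V/def2-TZVP//B3LYP-D3(BJ)/def2-SVP in the gas phase that comes to 2.0 kcal/mol. The blind forecast of 4.0 kcal/mol for the reaction energy in electronic energy between the separate, relaxed molecules of the two sides at ωB97M-V/def2-TZVP//B3LYP-D3(BJ)/def2-SVP in the gas phase was 2.0 kcal/mol too high, which counts as a hit.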